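`C[C:1]([CH3:9])=[CH:5]/[CH:3]=[N:7]/C(F)(F)F>>C[C:1](=[CH2:9])/[CH:5]=[CH:3]\[NH:7]C(F)(F)F`

`C[C:1]([CH3:9])=[CH:5]/[CH:3]=[N:7]/C1CC1>>C[C:1](=[CH2:9])/[CH:5]=[CH:3]\[NH:7]C1CC1`

Each of the two reactions drawn here, read from left to right, is a [1,5] sigmatropic shift of hydrogen from a methyl group, cis to the imine carbon and facing the lone pair of nitrogen, to the nitrogen of a 1-azadiene, giving a dienamine.

One change separates the two structures: the group on N7 is a trifluoromethyl group in the trifluoromethyl member and a cyclopropyl ring in the cyclopropyl member. The rest of the drawing is identical, so one description does for both. In each reactant the azadiene unit is an open chain. C1 carries two methyl groups, one unlabelled and the other C9, with H9 on it. C1 is double-bonded to C5, C5 is joined to C3, and C3 is double-bonded to N7. Reading along the chain gives C9, C1, C5, C3, N7.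

Now the bonds, for both members at once. H9-N7 forms and H9-C9 breaks, so H9 ends up on nitrogen. In the same step, C9-C1 rises to a double bond, C1-C5 drops to a single bond, C5-C3 rises to a double bond and C3-N7 drops to a single bond.

Position of the varied group: directly on N7, a reacting atom that gains a bond. The group is attached through its own carbon, and that attachment is drawn unchanged on both sides.

Each product is a dienamine: C9 is a terminal methylene, C1 keeps its unlabelled methyl group, and N7 bears the former H9 and the varied group.

A barrier means, for both members, the height above the reactant at its lowest located minimum; two barriers that lie 1.0 kcal/mol or less apart count as too close to call; electronic energy and the gas phase apply to every barrier here; both levels use one set of geometries, optimised at B3LYP-D3(BJ)/def2-SVP.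

The trifluoromethyl member comes to a barrier of 28.7 kcal/mol at B3LYP/def2-SVP, the cyclopropyl member to one of 30.0 kcal/mol; the gap is 1.3 kcal/mol, and the lower barrier is the trifluoromethyl member's.

For the trifluoromethyl member the barrier at B3LYP-D3(BJ)/def2-SVP is 27.6 kcal/mol, for the cyclopropyl member it is 28.6 kcal/mol: the two lie 1.0 kcal/mol apart, too close to call.

With the change of level the trifluoromethyl member's barrier moves by -1.1 kcal/mol and the cyclopropyl member's by -1.4 kcal/mol; the gap, the cyclopropyl member's barrier less the trifluoromethyl member's, goes from +1.3 kcal/mol to +1.0 kcal/mol: a move of 0.3 kcal/mol.

Taking the counted pairs of the class together, 97 pairs of 87 reactions, the same change of level moves a barrier by 0.8 kcal/mol in the median and a pair's gap by 0.3 kcal/mol, sizes without sign; eight of ten gaps move by 0.6 kcal/mol or less; of the 64 pairs whose gap is called at B3LYP/def2-SVP, the order at B3LYP-D3(BJ)/def2-SVP is the same in 61, the reverse in none and too close to call in 3; the count takes in this pair too.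

If a further pair of this class is in question, what the gap is at B3LYP/def2-SVP serves as the estimate at B3LYP-D3(BJ)/def2-SVP, and eight of ten stay within 0.6 kcal/mol of that; the barriers themselves move at least twice as far: 0.8 kcal/mol in the median against 0.3 kcal/mol; these numbers leave aside how near either level comes to the truth.

Worked on this pair: a move of 0.3 kcal/mol, within the allowance of 0.6 kcal/mol; the order of the two is called at B3LYP/def2-SVP and too close to call at B3LYP-D3(BJ)/def2-SVP.

How often such an estimate holds was counted on some computed cases of the class; for further cases it may hold less often.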